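I start with the drawing: `C[C:5](C)=[S+:2][O-:6].C[Si](C)(C)C[C:3]#[CH:1]>>C[Si](C)(C)C[C:3]1=[CH:1][C:5](C)(C)[S:2][O:6]1`. On the left, C5 carries two methyl groups and a double bond to S2. S2 carries O6, and the formal charges sit there as well: plus on sulfur, minus on oxygen. On the right stands a terminal alkyne. C1 holds a hydrogen. C3 holds a methylene group, and that methylene carries the trimethylsilyl group.

Now I connect the ends. C5-C1 forms. O6-C3 forms. That closes a ring of five atoms in the product: C1, C3, O6, S2 and C5. I check the rest of the drawing. C5-S2 drops to a single bond. C1-C3 is drawn as a double bond in the product, and the two methyl groups stay on C5.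

As drawn, from left to right, this step is a 1,3-dipolar cycloaddition of a sulfine (a thiocarbonyl oxide) to an alkyne.

So the change is clear from the drawing, and three things stay open. How high is the barrier of this one saddle point? Does that number move when I hold the geometries and change the method? And where does the step end?

I fix the convention before I touch an energy: the level is ωB97M-V/def2-TZVP//B3LYP-D3(BJ)/def2-SVP in the gas phase and the energies are given in electronic energy, unless something else is named; a barrier is counted from the separated molecules. For this saddle point I get a barrier of 22.3 kcal/mol in electronic energy above the separated molecules at ωB97M-V/def2-TZVP//B3LYP-D3(BJ)/def2-SVP in the gas phase.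

That is one number of several, and I lay the others beside it: with the saddle point and the minima on both sides kept as optimised at B3LYP-D3(BJ)/def2-SVP, the barrier in electronic energy above the separated molecules in the gas phase comes to 11.1 kcal/mol at B3LYP-D3(BJ)/def2-SVP, 11.3 kcal/mol at PBE0-D3(BJ)/def2-SVP, 20.0 kcal/mol at ωB97X-D/6-311+G(d,p) and 22.3 kcal/mol at ωB97M-V/def2-TZVP.

Next I measure each against the method that made the geometry. Set against B3LYP-D3(BJ)/def2-SVP, PBE0-D3(BJ)/def2-SVP//B3LYP-D3(BJ)/def2-SVP moves the barrier, counted from the separated molecules, by 0.2 kcal/mol, which counts as about the same, both in electronic energy in the gas phase. I take the second comparison on its own. Set against B3LYP-D3(BJ)/def2-SVP, ωB97X-D/6-311+G(d,p)//B3LYP-D3(BJ)/def2-SVP raises the barrier, counted from the separated molecules, by 9.0 kcal/mol, both in electronic energy in the gas phase.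

Last, I go to the end of the path. The step has a reaction energy in electronic energy between the minima at the two ends of the path at ωB97M-V/def2-TZVP//B3LYP-D3(BJ)/def2-SVP in the gas phase that comes to -42.7 kcal/mol. The same path carries a reaction energy in electronic energy between the minima at the two ends of the path at B3LYP-D3(BJ)/def2-SVP in the gas phase that comes to -49.6 kcal/mol.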